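The bonds to make in `C/[N+:2]([CH2-:6])=[CH:8]\[C:3](C)=O.C[C:5]#[C:4]C=O>>C[N:2]1[CH2:6][C:4](C=O)=[C:5](C)[C@H:8]1[C:3](C)=O` are C8-C5 and C6-C4, and nothing has to be broken outright. As drawn, from left to right, this step is a 1,3-dipolar cycloaddition of an azomethine ylide to an alkyne. The left-hand partner is the ylide `[CH2-:6]/[N+:2](C)=[CH:8]/[C:3](C)=O`. Its nitrogen, N2, carries a methyl group and the formal plus charge; N2 is joined to the methylene end C6, which carries the formal minus charge, and by a double bond to C8. C8 holds one hydrogen and an acetyl group, whose carbonyl carbon is C3. The other partner is the alkyne `C[C:5]#[C:4]C=O`, an aldehyde: C4 bears the formyl group, C5 bears a methyl group, and a triple bond runs between them. The new bond C6-C4 joins the methylene end to the formyl-bearing carbon; the new bond C8-C5 joins the acetyl-bearing carbon to the methyl-bearing one. In the product `C[C:3](=O)[C@@H:8]1[C:5](C)=[C:4](C=O)[CH2:6][N:2]1C` both formal charges are gone, and N2 is a neutral amine nitrogen with single bonds to C6, C8 and its methyl group. The product is a five-membered ring of one nitrogen and four carbons with one carbon-carbon double bond in it. That double bond is C5-C4, the former triple bond. C8 is drawn as a stereocentre, with its hydrogen and acetyl group. The two levels differ in how the energy is computed, not in the structures: the geometries are those of B3LYP-D3(BJ)/def2-SVP; the comparison is of electronic energies in the gas phase; by reaction energy is meant the difference between the separate, relaxed molecules of the two sides. For this step the calculation gives a reaction energy of -73.1 kcal/mol at M06-2X/def2-TZVP and of -79.0 kcal/mol at ωB97M-V/def2-TZVP: a shift of -5.9 kcal/mol. Within the class, over 482 counted steps, shifts run from -6.7 kcal/mol to -4.3 kcal/mol in eight cases of ten, with a median of -5.5 kcal/mol; this step is among those counted and lies inside that span. For a further step in this class, take 5.5 kcal/mol off its reaction energy at M06-2X/def2-TZVP to estimate the one at ωB97M-V/def2-TZVP, usually to within 1.2 kcal/mol, that span's farthest reach from its median; it is the shift's spread that the margin measures: how near either level comes to the true value is another matter. For this step the rule yields -73.1 kcal/mol less 5.5 kcal/mol, that is -78.6 kcal/mol; the value computed at ωB97M-V/def2-TZVP is -79.0 kcal/mol; the difference, 0.4 kcal/mol, is inside the margin.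

How often such an estimate holds was counted on some computed cases of the class; for further cases it may hold less often.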